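How high is the barrier of this step, and how far does that number differ from one level of theory to another?

Let us start from the drawing: `NC(=O)[C:9](/[CH:7]=[CH:4]/COC[CH:6]=[CH2:3])=[CH2:1]>>NC(=O)[C:9]1=[CH:7][C@H:4]2COC[C@@H:6]2[CH2:3][CH2:1]1`. Look at the reactant. C9 carries the amide group. C9 is double-bonded to the methylene end C1 and single-bonded to C7, and C7 is double-bonded to C4. C4 carries a methylene group that leads through the ether oxygen and a second methylene group to C6. C6 is double-bonded to the terminal carbon C3. So a chain ties C4 to C6 through three atoms, and the amide group is the one substituent that stands directly on the carbons of the two-double-bond unit.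

Now compare the two sides. Two bonds form: C4-C6 and C1-C3. C9-C1 drops to a single bond, C4-C7 drops to a single bond and C6-C3 drops to a single bond. C7-C9 rises to a double bond. The product as drawn has a six-membered ring of carbons fused to a five-membered ring that holds the oxygen.

As drawn, from left to right, this step is an intramolecular Diels-Alder reaction.

The saddle point and the minima on both sides were optimised at B3LYP-D3(BJ)/def2-SVP, and every other level here is a single point on those geometries. At the saddle point the two rings meet at a reacting carbon-carbon bond, and the ring fusion is trans. Three questions are open. How high is the saddle point above the reactant? What does each of the other levels give? And by how much, and in which direction, does each differ from the level of the geometry?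

One convention comes in here: unless something else is named, barriers are counted from the reactant at its lowest located minimum and given in electronic energy, in the gas phase, at B3LYP-D3(BJ)/def2-SVP. The calculation finds a barrier of 18.7 kcal/mol in electronic energy above the reactant at its lowest located minimum at B3LYP-D3(BJ)/def2-SVP in the gas phase, and that is the level of the geometry itself. The first single point carries a barrier of 20.7 kcal/mol in electronic energy above the reactant at its lowest located minimum at B3LYP-D3(BJ)/def2-TZVP//B3LYP-D3(BJ)/def2-SVP in the gas phase. The second single point brings a barrier of 22.2 kcal/mol in electronic energy above the reactant at its lowest located minimum at M06-2X/6-311+G(d,p)//B3LYP-D3(BJ)/def2-SVP in the gas phase. The third comes with a barrier of 22.3 kcal/mol in electronic energy above the reactant at its lowest located minimum at ωB97X-D/def2-SVP//B3LYP-D3(BJ)/def2-SVP in the gas phase. The fourth comes with a barrier of 24.3 kcal/mol in electronic energy above the reactant at its lowest located minimum at ωB97X-D/def2-TZVP//B3LYP-D3(BJ)/def2-SVP in the gas phase.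

The two ends of the step have their own energy gap at each level. For the level of the geometry, the step shows a reaction energy that comes to -36.5 kcal/mol in electronic energy between the reactant and the product, each at its lowest located minimum at B3LYP-D3(BJ)/def2-SVP in the gas phase. The first single point has a reaction energy that comes to -30.6 kcal/mol in electronic energy between the reactant and the product, each at its lowest located minimum at B3LYP-D3(BJ)/def2-TZVP//B3LYP-D3(BJ)/def2-SVP in the gas phase. The second has a reaction energy that comes to -37.6 kcal/mol in electronic energy between the reactant and the product, each at its lowest located minimum at M06-2X/6-311+G(d,p)//B3LYP-D3(BJ)/def2-SVP in the gas phase. The third has a reaction energy that comes to -44.9 kcal/mol in electronic energy between the reactant and the product, each at its lowest located minimum at ωB97X-D/def2-SVP//B3LYP-D3(BJ)/def2-SVP in the gas phase. The fourth has a reaction energy that comes to -39.2 kcal/mol in electronic energy between the reactant and the product, each at its lowest located minimum at ωB97X-D/def2-TZVP//B3LYP-D3(BJ)/def2-SVP in the gas phase.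

Now back to the barrier, to answer your question of how far apart the levels stand, taking them in the same order. For the first single point, with B3LYP-D3(BJ)/def2-SVP as the reference, B3LYP-D3(BJ)/def2-TZVP//B3LYP-D3(BJ)/def2-SVP gives a barrier, counted from the reactant at its lowest located minimum, that is 2.0 kcal/mol higher, in electronic energy in the gas phase. For the second, with B3LYP-D3(BJ)/def2-SVP as the reference, M06-2X/6-311+G(d,p)//B3LYP-D3(BJ)/def2-SVP gives a barrier, counted from the reactant at its lowest located minimum, that is 3.5 kcal/mol higher, in electronic energy in the gas phase. For the third, with B3LYP-D3(BJ)/def2-SVP as the reference, ωB97X-D/def2-SVP//B3LYP-D3(BJ)/def2-SVP gives a barrier, counted from the reactant at its lowest located minimum, that is 3.6 kcal/mol higher, in electronic energy in the gas phase. And for the fourth, with B3LYP-D3(BJ)/def2-SVP as the reference, ωB97X-D/def2-TZVP//B3LYP-D3(BJ)/def2-SVP gives a barrier, counted from the reactant at its lowest located minimum, that is 5.6 kcal/mol higher, in electronic energy in the gas phase.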